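The bonds to be made and broken are read from the reaction as drawn, `O=[C:1]([CH:3]=[N+:5]=[N-:4])[CH2:7]Oc1ccccc1>>[N:4]#[N:5].O=[C:1]=[CH:3][CH2:7]Oc1ccccc1`: C7-C3 forms, C7-C1 breaks and C3-N5 breaks. The step drawn here, read from left to right, is a Wolff rearrangement. The reactant, `O=[C:1]([CH:3]=[N+:5]=[N-:4])[CH2:7]Oc1ccccc1`, is a diazo ketone. C1 is the carbonyl carbon: it carries a double bond to the carbonyl oxygen and stands between C3 and C7, with a single bond to each. C3 is the diazo carbon: it bears one hydrogen, its single bond to C1 and a double bond to N5. N5 carries a formal positive charge and is doubly bonded to the terminal atom N4, which carries a formal negative charge. C7 is a methylene carbon with two hydrogens, and its remaining substituent is a phenoxy group, whose oxygen joins C7 to the phenyl ring. This oxygen is bonded to C7 on both sides of the arrow, and the double bond from C1 to the carbonyl oxygen is also drawn on both sides. Two molecules stand to the right of the arrow. N4 and N5 end as dinitrogen, `[N:4]#[N:5]`, in which N5-N4 is a triple bond and neither nitrogen bears a formal charge. The other product, `O=[C:1]=[CH:3][CH2:7]Oc1ccccc1`, is a ketene. In it, C3 stands between C1 and C7 and still bears its hydrogen, and C1-C3 rises to a double bond. C1 now has two partners, the carbonyl oxygen and C3, each joined to it by a double bond. In this class one molecule passes through the saddle point; level, geometries and harmonic frequencies: B3LYP-D3(BJ)/def2-SVP, gas phase; both barriers count from the reactant at its lowest located minimum. Added here is the change in zero-point energy, the energy that a molecule's vibrations keep even at absolute zero. This reaction's barrier: 47.3 kcal/mol in electronic energy, 43.7 kcal/mol with zero-point energy; the correction is -3.6 kcal/mol. 104 reactions of the class are counted: their median correction is -3.6 kcal/mol, and four of five run from -3.9 kcal/mol to -3.3 kcal/mol. What to try on a further reaction of the class: take off 3.6 kcal/mol, allow a margin of 0.3 kcal/mol; at least four cases in five stayed inside that. 47.3 kcal/mol less 3.6 kcal/mol leaves 43.7 kcal/mol; computed: 43.7 kcal/mol; the gap, 0.0 kcal/mol, lies inside the margin.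

How often such an estimate holds was counted on some computed cases of the class; for further cases it may hold less often.

This step's electronic barrier is better taken from ωB97M-V/def2-TZVP, which on the same geometries gives 39.7 kcal/mol.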